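`CO[CH:3]=[C:8]=O.CC(C)[C:5](C)=[C:7]=O>>CO[C@H:3]1[C:8](=O)[C@:5](C)(C(C)C)[C:7]1=O`

`O=[C:8]=[CH:3]Cl.CC(C)[C:5](C)=[C:7]=O>>CC(C)[C@@:5]1(C)[C:8](=O)[C@H:3](Cl)[C:7]1=O`

One class holds both reactions shown: taken from left to right as drawn, either one is a [2+2] cycloaddition of two ketenes to a cyclobutane-1,3-dione.

The methoxy member and the chloro member share one left-hand partner, a ketene in which C5 bears a methyl group and an isopropyl group and is double-bonded to C7, the carbon that carries the oxygen. The second left-hand partner in each reaction is also a ketene: C3 is double-bonded to C8, and C8 is double-bonded to oxygen. On the right-hand side of each reaction stands a single molecule, a four-membered carbon ring that runs C3, C8, C5, C7, with a carbonyl group at C7 and another at C8. The right-hand side has two bonds that the left-hand side lacks, C3-C7 and C8-C5. On the way from the left-hand drawing to the right-hand drawing, C3-C8 drops to a single bond and C5-C7 drops to a single bond. The one group that is changed is the substituent on C3: a methoxy group, attached through its oxygen, in the methoxy member, and a chlorine atom in the chloro member. On each side of both reactions this group stands directly on C3, an atom whose bonds change.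

Either member's reaction energy is a difference between the separate, relaxed molecules of the two sides: right-hand side less left-hand side; which member has the lower, that is the more negative, reaction energy is said only for differences above 1.0 kcal/mol; the four numbers rest on the structures optimised in the gas phase; neither the kind of energy nor the level changes: each number is an electronic reaction energy at B3LYP-D3(BJ)/def2-SVP.

In the gas phase the reaction energy of the methoxy member is -36.5 kcal/mol and that of the chloro member -34.7 kcal/mol: the methoxy member is lower in reaction energy by 1.8 kcal/mol.

Taken in a conductor-like polarizable continuum model of toluene, the reaction energy is -37.7 kcal/mol in the methoxy member's case and -36.0 kcal/mol in the chloro member's; the difference comes to 1.7 kcal/mol, and the lower value belongs to the methoxy member.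

The chloro member's reaction energy less the methoxy member's equals the energy of an exchange on paper, in which the chloro member's reaction runs forwards and the methoxy member's backwards.

The shifts from the gas phase to the conductor-like model of toluene are -1.2 kcal/mol (the methoxy member) and -1.3 kcal/mol (the chloro member): the difference goes from +1.8 kcal/mol to +1.7 kcal/mol, a change of 0.1 kcal/mol.

In this class, where 31 pairs of 32 reactions are counted, signs aside, the median is 1.3 kcal/mol for a reaction energy's shift and 0.1 kcal/mol for a difference's change, and 0.2 kcal/mol bounds the change in eight pairs out of ten; for the 25 pairs that can be ranked in the gas phase, the ranking in the conductor-like model of toluene is the same in 24, reversed in none and too close to call in 1; this pair was itself counted for the class.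

Given a further pair from this class, the difference in the conductor-like model of toluene can be put equal to the one in the gas phase, a rule that is off by 0.2 kcal/mol or less eight times out of ten; the ranking is kept in 24 of 25 ranked pairs; for a single reaction energy the median shift is 1.3 kcal/mol: at least twice a difference's 0.1 kcal/mol; agreement between the two settings is counted; the accuracy of the continuum model is a separate matter.

This pair: a change of 0.1 kcal/mol in the difference, within the 0.2 kcal/mol that covers eight pairs in ten; the ranking is the same both times: the methoxy member lies lower in the gas phase and in the conductor-like model of toluene.

How often such an estimate holds was counted on some computed cases of the class; for further cases it may hold less often.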